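`C[CH:8]=[O:9].C/[CH:5]=[CH:7]/N`

How far apart are this step's barriers from two kinds of calculation, and what do I allow for on a next step of its kind?

Start with the drawing and the groups at the reacting atoms: in the aldehyde, the carbonyl carbon C8 carries a methyl group and a hydrogen and is double-bonded to O9; in the other molecule, C5 carries a methyl group, C7 carries an amino group, each of the two also has one hydrogen, and the methyl and amino groups stand trans across the double bond: `C[CH:8]=[O:9].C/[CH:5]=[CH:7]/N>>C[C@H:8]1[O:9][C@@H:5](C)[C@@H:7]1N`.

A carbon-carbon bond forms, a carbon-oxygen bond forms, a carbon-carbon double bond becomes a single bond and a carbon-oxygen double bond becomes a single bond: this pattern the step shares with the other members of its class, steps that start from two molecules, all from a public data set, all recomputed alike. The class takes in which changing bonds share an atom and leaves out all else in a structure; in size the members go up to 10 non-hydrogen atoms.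

Now put labels on those changes. The new bond C8-C7 joins the aldehyde carbon to the carbon that bears the amino group. The new bond O9-C5 joins the aldehyde oxygen to the carbon that bears the methyl group. C7-C5 drops to a single bond, and C8-O9 drops to a single bond. At the saddle point the reacting atoms form a ring of four atoms.

The product holds a new ring of four atoms, three carbons and one oxygen, with O9 bonded to C8 and C5. Each ring carbon now bears one hydrogen and one group: a methyl group on C8, a methyl group on C5, the amino group on C7. All three are drawn with a defined configuration.

Both barriers are electronic energies in the gas phase, counted from the separated molecules, on geometries from B3LYP-D3(BJ)/def2-SVP. Between B3LYP/def2-SVP and B3LYP-D3(BJ)/def2-SVP this step's barrier moves by -5.4 kcal/mol: from 62.6 kcal/mol to 57.2 kcal/mol. For that change the class's median is -5.7 kcal/mol over 193 steps computed alike; eight of ten lie between -7.1 kcal/mol and -4.8 kcal/mol; this step lies inside that span. In eight of ten or more of these steps the class's median, added to the barrier at B3LYP/def2-SVP, gave the barrier at B3LYP-D3(BJ)/def2-SVP to within 1.4 kcal/mol: on a next step of the class computed alike allow for that much. If nothing is added, this step's barrier at B3LYP/def2-SVP is 5.4 kcal/mol off the one at B3LYP-D3(BJ)/def2-SVP; the sum with the median, 56.9 kcal/mol, is 0.3 kcal/mol off, within the allowance. The 193 steps counted include this step.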